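`COC[C@H:7](C)[CH2:8][O:2][C:6](C)=[O:4]`

Let me start with what is drawn. C7 carries a methyl group, a methoxymethyl group and H7. C8 is the methylene carbon next to it, and C8 holds O2. O2 is the ester oxygen, bonded to C6. C6 carries a methyl group and the carbonyl oxygen O4. I trace the chain once: C7 to C8, C8 to O2, O2 to C6, C6 to O4. H7 sits at one end of that chain and O4 at the other.

I write the step down: `COC[C@H:7](C)[CH2:8][O:2][C:6](C)=[O:4]>>COC[C:7](C)=[CH2:8].C[C:6](=[O:2])[OH:4]`

The step drawn here, read from left to right, is an ester pyrolysis (syn elimination of an acid from a carboxylic or carbonic ester).

Now I read the changes off the drawing. H7-O4 forms. H7-C7 breaks. C8-O2 breaks. C7-C8 rises to a double bond. O2-C6 rises to a double bond. C6-O4 drops to a single bond. C7 and C8 end up in the alkene, with the methyl and methoxymethyl groups on C7. O2, O4 and H7 end up in acetic acid. The reacting atoms form a ring of six atoms at the transition state. I commit to that reading.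

From these structures the forecaster expected one stage through a single saddle. The forecaster judged that acetate eliminations of this kind would give the starting figure for the barrier, and it reasoned that the tertiary hydrogen on C7 would lower it. The forecaster reasoned that the stretching of C8-O2 would build positive charge at C8 and acidify H7. From there it concluded that H7-C7 would change before H7-O4. The forecaster reasoned that an endothermic fragmentation should place the transition state late.

Time to follow the path. Energies are given in electronic energy at B3LYP-D3(BJ)/def2-SVP in the gas phase, unless something else is named, and a barrier is counted from the minimum at the reactant end of the path. Charges are IAO charges and bond orders are Wiberg bond orders in the IAO basis.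

My atoms to watch are H7, O4, C7, C8 and O2. 23% into the stretch of the path in which the bonds change, the electronic energy at B3LYP-D3(BJ)/def2-SVP in the gas phase stands at 24.5 kcal/mol above the minimum at the reactant end of the path; H7-O4 is 1.71 Å long (bond order 0.06), H7-C7 is 1.08 Å long (0.84), C8-O2 is 1.50 Å long (0.88).

Where does the transition state lie? The transition state lies at 69% of the stretch of the path in which the bonds change.

I go back to H7 and to C8-O2 at that point. 69% into the stretch of the path in which the bonds change, the electronic energy at B3LYP-D3(BJ)/def2-SVP in the gas phase stands at 49.1 kcal/mol above the minimum at the reactant end of the path; H7-O4 is 1.31 Å long (bond order 0.36), H7-C7 is 1.31 Å long (0.45), C8-O2 is 1.99 Å long (0.38). On the placing of the saddle, the blind forecast that the transition state would be late does not hold: judged by how far the bond changes have come at the transition state, 53% on average (under 40% early, over 60% late), the transition state is central; the per cent of the stretch says where it lies on the way, which is another measure.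

Do the bonds change together or one after the other? H7-C7 is half changed at 68% of the stretch of the path in which the bonds change, H7-O4 is half changed at 69% of that stretch, and C8-O2 is half changed at 66% of that stretch. The blind forecast that H7-C7 would change before H7-O4 along the path stays open: the calculation does not settle it.

How high is the climb? The calculation gives a barrier of 53.5 kcal/mol in electronic energy above the minimum at the reactant end of the path at ωB97M-V/def2-TZVP//B3LYP-D3(BJ)/def2-SVP in the gas phase. Next to it stands a barrier of 49.1 kcal/mol in electronic energy above the minimum at the reactant end of the path at B3LYP-D3(BJ)/def2-SVP in the gas phase. The blind forecast of 42.0 kcal/mol for the barrier in electronic energy above the minimum at the reactant end of the path at B3LYP-D3(BJ)/def2-SVP in the gas phase came out 7.1 kcal/mol too low. The blind forecast that the path would run in one stage holds: the path has a single stage.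

The point at 69% of the stretch of the path in which the bonds change is not the path's end: its energy stands 38.2 kcal/mol above the minimum at the product end of the path. I close with a reaction energy in electronic energy between the minima at the two ends of the path at B3LYP-D3(BJ)/def2-SVP in the gas phase that comes to 10.9 kcal/mol.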